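`COC/[N:2]=[C:3](\C)[O:7][C:5](C)=O>>COC[N:2]([C:3](C)=[O:7])[C:5](C)=O`

`C[Si](C)(C)C/[N:2]=[C:3](\C)[O:7][C:5](C)=O>>C[Si](C)(C)C[N:2]([C:5](C)=O)[C:3](C)=[O:7]`

Taken from left to right as drawn, the one reaction is a Mumm rearrangement and so is the other.

Same in both: the reacting atoms N2, C3, O7 and C5, and a methyl on each of C3 and C5. On the left-hand side of the methoxymethyl member and of the (trimethylsilyl)methyl member, N2 is double-bonded to C3, C3 carries O7, and O7 carries C5, the carbon of an acetyl group. On the right-hand side of each, N2 holds two acetyl groups, one through C3 and one through C5, and O7 is the carbonyl oxygen on C3. For both members, the N2-C5 bond is new on the right-hand side and the O7-C5 bond is gone. In the drawing, C3-O7 rises to a double bond and C3-N2 drops to a single bond.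

The one changed group stands on N2: methoxymethyl in the methoxymethyl member, (trimethylsilyl)methyl in the (trimethylsilyl)methyl member. On each side of each reaction, its methylene carbon is bonded directly to N2, an atom whose bonds change. That carbon carries the methoxy oxygen in the methoxymethyl member and the silicon of the trimethylsilyl unit in the (trimethylsilyl)methyl member, and either atom stands two bonds from N2.

Both reaction energies are defined alike: the difference between the reactant and the product, each at its lowest located minimum, with the left-hand side subtracted; gas phase and electronic energy are common to the four reaction energies; lower means more negative or less positive, and a lower member is named only where the two differ by more than 1.0 kcal/mol; reactants and products keep the structures optimised at B3LYP-D3(BJ)/def2-SVP, at whichever level their energy is computed.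

The reaction energies at M06-2X/def2-TZVP are -17.4 kcal/mol (the methoxymethyl member) and -13.9 kcal/mol (the (trimethylsilyl)methyl member); the two differ by 3.5 kcal/mol, with the methoxymethyl member the lower.

The methoxymethyl member's reaction energy at ωB97M-V/def2-TZVP amounts to -17.6 kcal/mol, the (trimethylsilyl)methyl member's to -14.2 kcal/mol; the two differ by 3.4 kcal/mol, with the methoxymethyl member the lower.

The (trimethylsilyl)methyl member's reaction energy less the methoxymethyl member's equals the energy of an exchange on paper, in which the (trimethylsilyl)methyl member's reaction runs forwards and the methoxymethyl member's backwards.

On going from M06-2X/def2-TZVP to ωB97M-V/def2-TZVP the reaction energy of the methoxymethyl member shifts by -0.2 kcal/mol, the one of the (trimethylsilyl)methyl member by -0.3 kcal/mol; the difference was +3.5 kcal/mol and becomes +3.4 kcal/mol: a change of 0.1 kcal/mol.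

In this class, where 136 pairs of 109 reactions are counted, this change of level shifts a reaction energy by 0.3 kcal/mol and the difference within a pair by 0.2 kcal/mol, median sizes; in eight pairs out of ten the difference changes by at most 1.0 kcal/mol; ranking is possible at M06-2X/def2-TZVP for 103 pairs: at ωB97M-V/def2-TZVP the ranking comes out the same in 102, opposite in none, too close to call in 1; that count includes this pair.

In the case of one more pair from this class, carry the difference at M06-2X/def2-TZVP over unchanged; eight times out of ten the difference at ωB97M-V/def2-TZVP lies within 1.0 kcal/mol of that; in 102 of the 103 ranked pairs the lower member stays the same; one reaction energy alone shifts by 0.3 kcal/mol in the median, more than the 0.2 kcal/mol of a difference but short of double; whether either level is right in itself, these counts do not say.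

This pair: a change of 0.1 kcal/mol in the difference, within the 1.0 kcal/mol that covers eight pairs in ten; and the methoxymethyl member keeps the lower reaction energy from M06-2X/def2-TZVP to ωB97M-V/def2-TZVP.

How often such an estimate holds was counted on some computed cases of the class; for further cases it may hold less often.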